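How far does the barrier of one step differ from level to level when the saddle point itself stays as it was optimised?

Let us start from the ring in `CCO[C:2]1=[C:3](Cl)[C:8](=[O:4])[C:5](=[O:1])[O:7]1` and take it slowly. The ring has five atoms: O7, C2, C3, C8 and C5. C2 bears the ethoxy group and C3 bears the chlorine. C8 carries the carbonyl oxygen O4, and C5 carries the carbonyl oxygen O1. C5 sits between C8 and the ring oxygen O7, and it is the atom to watch. The whole change as drawn is `CCO[C:2]1=[C:3](Cl)[C:8](=[O:4])[C:5](=[O:1])[O:7]1>>CCO[C:2]([C:3](Cl)=[C:8]=[O:4])=[O:7].[C-:5]#[O+:1]`.

Now read the two sides against each other. O7-C5 breaks, C5-C8 breaks, and C5 leaves with O1 as carbon monoxide, `[C-]#[O+]`. O7-C2 rises to a double bond, C8-C3 rises to a double bond, C5-O1 rises to a triple bond, and C3-C2 drops to a single bond. The open chain that remains, `CCO[C:2](=[O:7])[C:3](Cl)=[C:8]=[O:4]`, still has the ethoxy group and O7 on C2, the chlorine on C3 and O4 on C8.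

As drawn, from left to right, this step is a loss of carbon monoxide from a furan-2,3-dione to an alpha-oxoketene.

The structures tell us which bonds change, but they give no height for the path between the two sides. For that we need a calculation. The saddle point and the minima on both sides were optimised at B3LYP-D3(BJ)/def2-SVP, and every other level is a single point on those same structures. Two questions are open. How high is the barrier at each level, and what reaction energy does each level give? And what is the shift of each barrier against the level of the optimisation?

Energies are given in electronic energy at B3LYP-D3(BJ)/def2-SVP in the gas phase, unless something else is named, and a barrier is counted from the reactant at its lowest located minimum. Begin with the level of the optimisation itself, where the step has a barrier of 20.8 kcal/mol in electronic energy above the reactant at its lowest located minimum at B3LYP-D3(BJ)/def2-SVP in the gas phase. Between its two sides lies a 13.4 kcal/mol reaction energy in electronic energy between the separate, relaxed molecules of the two sides at B3LYP-D3(BJ)/def2-SVP in the gas phase.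

Now keep the basis set and turn to the other level that uses it. Here the step has a barrier of 21.0 kcal/mol in electronic energy above the reactant at its lowest located minimum at B3LYP/def2-SVP//B3LYP-D3(BJ)/def2-SVP in the gas phase. The two sides are separated by a 10.3 kcal/mol reaction energy in electronic energy between the separate, relaxed molecules of the two sides at B3LYP/def2-SVP//B3LYP-D3(BJ)/def2-SVP in the gas phase. Set against B3LYP-D3(BJ)/def2-SVP, B3LYP/def2-SVP//B3LYP-D3(BJ)/def2-SVP moves the barrier, counted from the reactant at its lowest located minimum, by 0.3 kcal/mol, which counts as about the same, both in electronic energy in the gas phase.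

What does a change of basis set give? The calculation arrives at a barrier of 18.1 kcal/mol in electronic energy above the reactant at its lowest located minimum at B3LYP-D3(BJ)/def2-TZVP//B3LYP-D3(BJ)/def2-SVP in the gas phase. For the two sides it has a 7.8 kcal/mol reaction energy in electronic energy between the separate, relaxed molecules of the two sides at B3LYP-D3(BJ)/def2-TZVP//B3LYP-D3(BJ)/def2-SVP in the gas phase. Set against B3LYP-D3(BJ)/def2-SVP, B3LYP-D3(BJ)/def2-TZVP//B3LYP-D3(BJ)/def2-SVP lowers the barrier, counted from the reactant at its lowest located minimum, by 2.7 kcal/mol, both in electronic energy in the gas phase.

One level remains, which keeps that basis set and changes the functional. The step now has a barrier of 22.5 kcal/mol in electronic energy above the reactant at its lowest located minimum at ωB97X-D/def2-TZVP//B3LYP-D3(BJ)/def2-SVP in the gas phase. Its two sides are separated by a 9.0 kcal/mol reaction energy in electronic energy between the separate, relaxed molecules of the two sides at ωB97X-D/def2-TZVP//B3LYP-D3(BJ)/def2-SVP in the gas phase. Set against B3LYP-D3(BJ)/def2-SVP, ωB97X-D/def2-TZVP//B3LYP-D3(BJ)/def2-SVP raises the barrier, counted from the reactant at its lowest located minimum, by 1.8 kcal/mol, both in electronic energy in the gas phase.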